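`C[C:6]#[N+:5][S-:4].[CH:9]#[CH:8]`

C6-C9 and S4-C8 are the two bonds that have to be made in `C[C:6]#[N+:5][S-:4].[CH:9]#[CH:8]>>C[c:6]1[n:5][s:4][cH:8][cH:9]1`, and no bond has to be broken. As drawn, from left to right, this step is a 1,3-dipolar cycloaddition of a nitrile sulfide to an alkyne. The nitrile sulfide is a chain of four heavy atoms: a methyl group on C6, a triple bond from C6 to N5, and a single bond from N5 to S4. It carries a formal positive charge on N5 and a formal negative charge on S4. S4 is the terminal atom of the chain and bears no other group, while C6 bears the methyl group and no hydrogen. The two ends of this chain, C6 and S4, are its reacting atoms, and N5 stands between them. The alkyne is the parent one: C9 and C8 are joined by a triple bond, and each bears one hydrogen and no other group. Its two ends are the same as drawn, so joining S4 to either of them gives one and the same product. Here C6 is joined to C9, and S4 is joined to C8. C6-N5 is a triple bond in the nitrile sulfide and a bond of the ring in the product, and C9-C8 is a triple bond in the alkyne and a bond of the same ring. The link between nitrogen and sulfur stays in place. The product holds a new ring of five atoms, S4, N5, C6, C9 and C8, and no formal charges: S4 now bears two ring neighbours, C6 bears N5, C9 and the methyl group, and C8 and C9 each keep their hydrogen. Gas phase, electronic energies, barriers from the separated molecules; the geometries come from B3LYP-D3(BJ)/def2-SVP. This step's barrier reads 6.3 kcal/mol at B3LYP-D3(BJ)/def2-SVP and 10.4 kcal/mol at ωB97M-V/def2-TZVP, a move by +4.1 kcal/mol. Among the 298 steps of its class computed alike the median move is +3.9 kcal/mol; between +3.2 kcal/mol and +5.3 kcal/mol lie eight of ten: this step lies inside that span. For a next step of this class computed alike: add the class's median to the barrier at B3LYP-D3(BJ)/def2-SVP and allow for 1.4 kcal/mol: so near the sum came to the barrier at ωB97M-V/def2-TZVP in eight of ten or more of these steps. For this step too the sum came within the allowance: 10.2 kcal/mol, 0.2 kcal/mol from its barrier at ωB97M-V/def2-TZVP.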